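One group separates the two reactions: the aryl ring on the alkyne partner is 4-bromophenyl in the one and pentafluorophenyl in the other. The 4-bromophenyl reaction is drawn as `C[C:3](C)=[N+:1]=[N-:9].Brc1ccc(C[C:2]#[CH:7])cc1>>C[C:3]1(C)[N:1]=[N:9][C:2](Cc2ccc(Br)cc2)=[CH:7]1`, and the pentafluorophenyl reaction as `C[C:3](C)=[N+:1]=[N-:9].Fc1c(F)c(F)c(C[C:2]#[CH:7])c(F)c1F>>C[C:3]1(C)[N:1]=[N:9][C:2](Cc2c(F)c(F)c(F)c(F)c2F)=[CH:7]1`. The diazo partner `C[C:3](C)=[N+:1]=[N-:9]` is common to both. In each alkyne, C7 is the terminal carbon and C2 the internal one, and C2 carries a methylene group that joins it to the aryl ring. The varied group stands on no reacting atom but on a neighbour of one: the methylene carbon lies between the ring and C2, and the bromine or the five fluorines sit on the ring beyond it. Two bonds form in the same step, C3-C7 and N9-C2, and C3-N1 drops to a single bond and C2-C7 to a double bond. A ring of five atoms closes, made of C3, N1, N9, C2 and C7.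

What does an exchange at this distance do to the barrier? Does it touch N9-C2, at the carbon that bears the methylene group, or C3-C7, at the terminal carbon? Where does the step end? The energies come first: energies are given in electronic energy at ωB97M-V/def2-TZVP//B3LYP-D3(BJ)/def2-SVP in the gas phase and a barrier is counted from the separated molecules, unless something else is named. In the calculation, going from the pentafluorophenyl member to the 4-bromophenyl member raises the barrier in electronic energy above the separated molecules at ωB97M-V/def2-TZVP//B3LYP-D3(BJ)/def2-SVP in the gas phase by 1.4 kcal/mol, from 10.5 kcal/mol to 11.9 kcal/mol.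

Now the transition state of each member, for which by bond order is meant the Wiberg bond order in the IAO basis, by charge the IAO charge, at B3LYP-D3(BJ)/def2-SVP. How much of the change in bond order have N9-C2 and C3-C7 made, how evenly do they share it, and what charges stand on C3, N9, C7 and C2? Placed side by side, the two members are about the same in the mean share of their change in bond order that the two forming bonds have made, the charge on C3, the charge on N9, the charge on C7, the charge on C2 and the synchronicity, all at the transition state. As for the position on the path, the transition state is early in both members.

The step ends in the ring products `CC1(C)C=C(Cc2ccc(Br)cc2)N=N1` and `CC1(C)C=C(Cc2c(F)c(F)c(F)c(F)c2F)N=N1`, and for these the reaction energy in electronic energy between the separate, relaxed molecules of the two sides at ωB97M-V/def2-TZVP//B3LYP-D3(BJ)/def2-SVP in the gas phase for the pentafluorophenyl member, -62.1 kcal/mol, is lower than that for the 4-bromophenyl member, -61.0 kcal/mol. Last comes the pair of barriers at the level used for the geometries: the barrier in electronic energy above the separated molecules at B3LYP-D3(BJ)/def2-SVP in the gas phase for the pentafluorophenyl member, 7.6 kcal/mol, is lower than that for the 4-bromophenyl member, 8.9 kcal/mol.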